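I start with the bonds. In `COC[CH2:5][OH:1].C1CC1[CH:7]=[O:8]>>COC[CH:5]=[O:1].C1CC1[CH2:7][OH:8]` H5-C7 and H1-O8 have to form, and H5-C5 and O1-H1 have to break. That makes four bonds, two to make and two to break.

Now the partners, one at a time. The alcohol `COC[CH2:5][OH:1]` holds H1 on O1 and H5 on C5. C5 carries O1, and the carbon next to C5 carries a methoxy group. The carbonyl partner `[O:8]=[CH:7]C1CC1` has a double bond between C7 and O8. The other end of this partner is a three-membered ring of carbons, and the same ring is drawn in `OCC1CC1`.

So H5 has to go from C5 to C7. H1 has to go from O1 to O8. That leaves two changes between heavy atoms. C5-O1 rises to a double bond, and `COCC=O` is the result. C7-O8 drops to a single bond, and `OCC1CC1` is the result. The step drawn here, read from left to right, is an uncatalysed transfer of two hydrogens from an alcohol to a carbonyl group.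

I fix my terms now. Unless something else is named, an energy here is an electronic energy at B3LYP-D3(BJ)/def2-SVP in the gas phase and a barrier is counted from the complex of the two partners. The bond orders are of Wiberg's kind, in the IAO basis.

I look at H5 with C5 and C7, and at H1 with O1 and O8. In the calculation, the point at 3% of the stretch of the path in which the bonds change has an electronic energy at B3LYP-D3(BJ)/def2-SVP in the gas phase of 8.4 kcal/mol above the complex of the two partners, with 1.95 Å for H5-C7 (bond order 0.04), 1.67 Å for H1-O8 (0.10), 1.11 Å for H5-C5 (0.89), 0.98 Å for O1-H1 (0.77).

Then I hold H5-C7 against H5-C5, and H1-O8 against O1-H1. On the computed path, the point at 50% of that stretch has an energy of 30.7 kcal/mol, with 1.36 Å for H5-C7 (bond order 0.41), 1.19 Å for H1-O8 (0.43), 1.30 Å for H5-C5 (0.51), 1.20 Å for O1-H1 (0.44).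

The path goes on beyond the point at 50% of that stretch: the energy there is still 26.5 kcal/mol above the minimum at the product end of the path. The calculation puts the step at a reaction energy of 4.2 kcal/mol in electronic energy between the minima at the two ends of the path at B3LYP-D3(BJ)/def2-SVP in the gas phase.

Where on the path does the transition state lie? 52% of the stretch of the path in which the bonds change lies before the transition state. How far have the four forming and breaking bonds come at that place? At the transition state the four forming and breaking bonds stand, on average, at 53% of their change in bond order; under 40% counts as early and over 60% as late, so it is central; the per cent of the stretch measures something else, the place on the way.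

How high is that place? The climb comes out as a 30.9 kcal/mol barrier in electronic energy above the complex of the two partners at B3LYP-D3(BJ)/def2-SVP in the gas phase. Beside it stands a 36.6 kcal/mol barrier in electronic energy above the complex of the two partners at ωB97M-V/def2-TZVP//B3LYP-D3(BJ)/def2-SVP in the gas phase.

Which of H1-O8 and O1-H1 has come further at the transition state? H1-O8 and O1-H1 are about equally far along at the transition state. And H5-C5 against H5-C7? H5-C5 and H5-C7 are about equally far along at the transition state.

Do H1-O8 and H5-C7 change together or one after the other? Along the path H1-O8 and H5-C7 change together. At what place on the stretch does each of the two new bonds reach its midpoint? H5-C7 is half changed at 52% of the stretch of the path in which the bonds change, and H1-O8 is half changed at 50% of that stretch. Along the path the bonds change in one stage.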